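`[H]/[O+:1]=[C-:3]/[C:2]1(N)C(=O)O[CH2:7]1`

Three atoms make up the ring in which the bonds change at the saddle point: C2, C3 and C7. The starting material is `[H]/[O+:1]=[C-:3]/[C:2]1(N)C(=O)O[CH2:7]1`. It holds a four-membered lactone ring, and the ring carbon C2 carries an amino group and, outside the ring, the carbon C3, which is drawn with a negative formal charge next to the positively charged, protonated oxygen O1. The methylene carbon C7 is bonded to C2 on one side and to the ring oxygen on the other.

The product is `N[C:2]1=[C:3]([OH:1])[CH2:7]OC1=O`. Reading one drawing against the other, C7 moves from one carbon to its neighbour: C7-C2 breaks and C7-C3 forms. C3 thereby enters the ring, so the four-membered lactone becomes a five-membered one. C3-C2 rises to a double bond, C3-O1 drops to a single bond, and O1 ends as a plain hydroxyl group on the new ring. The formal charges are gone.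

For someone planning around such a species, the questions are simple. How high is the barrier for this shift of C7? And how does that number move when the same structures are scored with another functional and basis set?

A word on conventions comes before any energy: the level is B3LYP-D3(BJ)/def2-SVP in the gas phase and the energies are given in electronic energy, unless something else is named; a barrier is counted from the minimum at the reactant end of the path. The geometries were found at that level, and there the calculation gives a barrier of 10.0 kcal/mol in electronic energy above the minimum at the reactant end of the path at B3LYP-D3(BJ)/def2-SVP in the gas phase. For the overall change it gives a reaction energy of -70.3 kcal/mol in electronic energy between the minima at the two ends of the path at B3LYP-D3(BJ)/def2-SVP in the gas phase.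

Now the next functional. The calculation gives a barrier of 10.4 kcal/mol in electronic energy above the minimum at the reactant end of the path at M06-2X/def2-TZVP//B3LYP-D3(BJ)/def2-SVP in the gas phase. As for the shift, going from B3LYP-D3(BJ)/def2-SVP to M06-2X/def2-TZVP//B3LYP-D3(BJ)/def2-SVP, in electronic energy in the gas phase, moves the barrier, counted from the minimum at the reactant end of the path, by 0.4 kcal/mol, which counts as about the same. The energy of the step comes out as a reaction energy of -68.7 kcal/mol in electronic energy between the minima at the two ends of the path at M06-2X/def2-TZVP//B3LYP-D3(BJ)/def2-SVP in the gas phase.

Then the remaining functional. Here the calculation gives a barrier of 11.7 kcal/mol in electronic energy above the minimum at the reactant end of the path at ωB97M-V/def2-TZVP//B3LYP-D3(BJ)/def2-SVP in the gas phase, along with a reaction energy of -65.0 kcal/mol in electronic energy between the minima at the two ends of the path at ωB97M-V/def2-TZVP//B3LYP-D3(BJ)/def2-SVP in the gas phase. Set against the geometry's own level, going from B3LYP-D3(BJ)/def2-SVP to ωB97M-V/def2-TZVP//B3LYP-D3(BJ)/def2-SVP, in electronic energy in the gas phase, raises the barrier, counted from the minimum at the reactant end of the path, by 1.7 kcal/mol.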